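A: Here is the step. `[Ni:5]([CH2:6][CH2:1]c1ccc(N2C(=S)N3[C@](C2=O)(CCC3)C)cc1C(F)(F)F)(<-[P:4](C(C)C)(C(C)C)C(C)C)[Br:3]>>[NiH:5]<-1(<-[CH:1](=[CH2:6]1)c1c(cc(cc1)N1C(=S)N2CCC[C@@]2(C)C1=O)C(F)(F)F)(<-[P:4](C(C)C)(C(C)C)C(C)C)[Br:3]`

B: Begin at the methyl on the fusion carbon of a five-membered thiohydantoin ring, which shares a bond with a pyrrolidine ring. The other nitrogen of the thiohydantoin carries a benzene ring, and the ring carbon para to that nitrogen bears C1, with a trifluoromethyl group on the ortho carbon beside it. C1 holds H1 and bonds to C6, and C6 bonds to Ni5.

A: What else sits on Ni5?

B: The ligands on Ni5 at the start include triisopropylphosphine and bromide. The drawing leaves it out, but at the start H1 and C1 are already held by Ni5, an agostic contact.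

A: And the change?

B: What happens here is the loss of a beta hydrogen from a nickel alkyl to the metal. By the drawing, Ni5-H1 forms, and C1-H1 breaks; C1 joins Ni5 as part of the bound alkene.

A: Energies and structures were taken from the neural network potential OrbMol v2. All three points were computed with paired spins, as a singlet.

B: The forecaster saw the drawing, the kind of step, the method and a note on the starting form, and no number. The forecaster reasoned that the hydrogen had already covered much of its way to the nickel, and that the remaining motion was a small turn of the four-membered ring of Ni5, C6, C1 and H1. It judged the breaking bond benzylic, and it held that the aryl ring, conjugated with the forming alkene, lowered the cost. It also judged that the electron-poor ring, with its trifluoromethyl and thiohydantoin groups, made C1 a decent acceptor of electrons from the metal. Against this it weighed the stabilising hold at the start and a nickel hydride-alkene product that repaid the lost carbon-hydrogen bond only in part. The bulky phosphine, it thought, crowded the aryl-bearing carbon as that carbon moved into the coordination plane, while bromide helped the forming hydride somewhat. It settled on a low barrier and a saddle point late in the cleavage, with the hydrogen nearly at a true hydride distance from the nickel.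

A: What did the calculation find for the forming bond?

B: At the saddle point Ni5-H1 measures 1.44 Å; it is 1.60 Å at the start and 1.43 Å at the end. On Ni5-H1 at the transition state the forecaster said 1.48 Å, which is 0.04 Å too long.

A: And the breaking bond?

B: C1-H1 is 1.23 Å at the start. No length is given for C1-H1 at the saddle, where the method is less certain.

A: The other bonds?

B: At the start Ni5-C1 reads 2.10 Å. Ni5-C6 runs from 1.89 Å at the start to 2.01 Å in the transition state. C6-C1 passes from 1.47 Å at the start to 1.40 Å in the transition structure and to 1.36 Å at the end. Ni5-P4 runs from 2.25 Å through 2.19 Å at the transition state to 2.15 Å. Ni5-Br3 is 2.30 Å at the start, 2.35 Å at the transition state and 2.38 Å at the end.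

A: At the start C6 stands across Ni5 from P4, at the end the former H1 from Br3, and no rearranged form was examined.

B: OrbMol v2 aims to copy ωB97M-V/def2-TZVPD; a small network trained at that level on similar steps corrected its electronic energies.

A: And the energies?

B: Values are gas-phase electronic energy, measured from the starting form. This step has a barrier that comes to 2.0 kcal/mol. The barrier is that of one initial conformer. On the barrier the forecaster gave 7.5 kcal/mol, which is 5.5 kcal/mol too high.

A: End minus start is 0.9 kcal/mol, too little to call one the lower.

B: In one direction, forward or back, the barrier is near the method's error.

A: Any further caution?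

B: Zero-point energy is not part of the electronic energies, and a hydrogen moves in this step. The reverse barrier falls below one kcal/mol once zero-point energy is added. Only this one step of the cycle was computed.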